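In `C[c:2]1[n:4][n:9][cH:5][n:1][n:11]1.C[C:6]#[CH:7]>>C[C@:2]12[N:4]=[N:9][C@H:5]([N:1]=[N:11]1)[C:6](C)=[CH:7]2`, a methyl group sits on C2 of the azine and a hydrogen on C5, while the alkyne carries a methyl group on C6 and a hydrogen on C7.

The step drawn here, read from left to right, is a Diels-Alder reaction of an azine with an alkyne.

The azine `C[c:2]1[n:4][n:9][cH:5][n:1][n:11]1` is a six-membered ring of two carbons and four nitrogens, with all six ring bonds drawn as one kind, neither single nor double. Its two carbons stand opposite each other: N4 and N9 lie between them on one side of the ring, N11 and N1 on the other. The alkyne `[CH:7]#[C:6]C` is a chain of three carbons with its triple bond between C6 and C7. Two bonds form. C2-C7 joins the methyl-bearing ring carbon to the hydrogen-bearing alkyne carbon, and C5-C6 joins the hydrogen-bearing ring carbon to the methyl-bearing alkyne carbon. No bond breaks in the drawing. The product `C[C:6]1=[CH:7][C@:2]2(C)[N:11]=[N:1][C@H:5]1[N:9]=[N:4]2` is a single bicyclic molecule with C2 and C5 as its bridgeheads, spanned by three bridges of two atoms each: N4 and N9, N11 and N1, C7 and C6. Each of C2-N4, C2-N11, N1-C5 and N9-C5 drops to a single bond. Each of N4-N9 and N11-N1 rises to a double bond. C7-C6 drops from a triple to a double bond. Both bridgeheads carry a stereo mark in the drawing.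

The geometries, the harmonic frequencies and the energies all come from one level, B3LYP-D3(BJ)/def2-SVP in the gas phase; the class is one in which two molecules become one; each reaction energy is the difference between the separate, relaxed molecules of the two sides: what the product side has, less what the reactant side has. In electronic energy the reaction energy is -39.1 kcal/mol, with zero-point energy -35.4 kcal/mol: this step's correction comes to +3.7 kcal/mol. The correction is a change in zero-point energy, the energy that every vibration keeps even at absolute zero: where two molecules join, part of their translation and rotation turns into new vibrations, which add to the product side's zero-point energy. Leaving the class aside and counting all 30,156 computed steps in which two molecules become one, none larger than 28 non-hydrogen atoms, the median correction is +4.5 kcal/mol, four in five from +3.4 kcal/mol to +5.6 kcal/mol; for a step whose class is not counted, that gives the rule by the count of molecules: electronic reaction energy plus 4.5 kcal/mol, margin 1.1 kcal/mol. That count is mostly of cycloadditions, though, and a whole class of any kind can lie outside its margin. In this class by itself 182 steps are counted: a median correction of +3.5 kcal/mol, with four in five from +3.0 kcal/mol to +3.9 kcal/mol; this step's own correction lies inside that range. Knowing the class sharpens the estimate: add 3.5 kcal/mol to the electronic reaction energy of a further step to reach the one with zero-point energy, margin 0.5 kcal/mol (how far that range reaches from its median: at least four in five of the counted steps stay within that margin); it is the correction's spread that the margin measures: how accurate the reaction energy is at this level is another matter. For this step the estimate by the count of molecules is -34.6 kcal/mol, the computed value -35.4 kcal/mol: 0.8 kcal/mol away, inside the count's margin of 1.1 kcal/mol. Worked with the class's median, -39.1 kcal/mol plus 3.5 kcal/mol comes to -35.6 kcal/mol, which lies 0.2 kcal/mol from the computed -35.4 kcal/mol, inside the class's margin of 0.5 kcal/mol; of the two the class's rule lands nearer.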